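In the alpha-oxoketene `C1CC([C:9]([CH:3]=[C:5]=[O:6])=[O:10])C1`, a cyclobutyl ring sits on C9, the carbonyl carbon that bears O10. Next to C9 stands C3, which bears one hydrogen and is joined to C5, the carbon of the ketene unit that bears O6. In the alkyne `CO[C:7]#[CH:2]`, a methoxy group sits on C7, and the other carbon of the triple bond, C2, bears a hydrogen. The reaction as drawn is `C1CC([C:9]([CH:3]=[C:5]=[O:6])=[O:10])C1.CO[C:7]#[CH:2]>>CO[c:7]1[o:10][c:9](C2CCC2)[cH:3][c:5](=[O:6])[cH:2]1`. As drawn, from left to right, this step is a [4+2] cycloaddition of an alpha-oxoketene with an alkyne to a 4H-pyran-4-one.

Two bonds form in this drawing: O10 goes to C7, the carbon with the methoxy group, and C5 goes to C2, the carbon with the hydrogen. The atoms O10, C9, C3 and C5 make a chain of four, so its two ends take up the two carbons of the alkyne. The product `CO[c:7]1[cH:2][c:5](=[O:6])[cH:3][c:9](C2CCC2)[o:10]1` holds a six-membered ring. The cyclobutyl ring stays on C9, the methoxy group stays on C7, and O6 stays on C5 as a carbonyl oxygen. Every atom of both partners is kept.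

This discussion follows the computed path from the reactant end to the product end, and two matters stand open: where the transition state lies, and how the two new bonds share the change. In what follows, energies are given in electronic energy at B3LYP-D3(BJ)/def2-SVP in the gas phase, unless something else is named, and a barrier is counted from the complex of the two partners. Further, by bond order is meant the Wiberg bond order in the IAO basis, by charge the IAO charge. In the calculation, the path has a single stage.

Where on the way does the transition state lie? The transition state comes at 18% of the stretch of the path in which the bonds change. The climb to that saddle point comes out as a 10.2 kcal/mol barrier in electronic energy above the complex of the two partners at B3LYP-D3(BJ)/def2-SVP in the gas phase. The same saddle point carries a 15.3 kcal/mol barrier in electronic energy above the complex of the two partners at ωB97M-V/def2-TZVP//B3LYP-D3(BJ)/def2-SVP in the gas phase.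

How far have the two new bonds come at that saddle point? The two forming bonds have made 15% of their change in bond order at the transition state, on average: by that measure (under 40% early, over 60% late) it is early; where it lies on the way, in per cent of the stretch, is another measure. Which of the two has come further there? At the transition state, O10-C7 is less advanced than C5-C2. And do the two new bonds change together or one after the other? Along the path C5-C2 changes before O10-C7.

The pair to look at is C5 and C2, and beside it O10 and C7: 25% into the stretch of the path in which the bonds change, the electronic energy at B3LYP-D3(BJ)/def2-SVP in the gas phase stands at 9.8 kcal/mol above the complex of the two partners; O10-C7 is 2.61 Å long (bond order 0.04), C5-C2 is 1.98 Å long (0.42). The eye then moves to O10 and C7: 73% into that stretch the energy stands at -15.0 kcal/mol; O10-C7 is 1.92 Å long (bond order 0.57), C5-C2 is 1.51 Å long (0.97).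

The point at 73% of that stretch is not the path's end: its energy stands 52.4 kcal/mol above the minimum at the product end of the path. For the whole step the calculation finds a -67.4 kcal/mol reaction energy in electronic energy between the minima at the two ends of the path at B3LYP-D3(BJ)/def2-SVP in the gas phase.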